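`F[C:2]F.COC[C:1](C)=[CH2:6]>>COC[C@@:1]1(C)[C:2](F)(F)[CH2:6]1`

`F[C:2]F.C[C:1](Cl)=[CH2:6]>>C[C@@:1]1(Cl)[C:2](F)(F)[CH2:6]1`

The two reactions shown share their class: either one, taken from left to right as drawn, is an addition of a singlet carbene to an alkene (cyclopropanation).

One change between the two: the group on C1, methoxymethyl in the methoxymethyl member, chloro in the chloro member. Left-hand side of each: the carbene, C2 carrying two fluorines, plus an alkene with the double bond C1-C6, where C6 is a methylene end and C1 holds a methyl group and the varied group. Right-hand side of each: one molecule, a cyclopropane whose ring is C1, C2 and C6, with the fluorines on C2. New on the right: C2-C6 forms and C2-C1 forms. No bond is gone outright, but C6-C1 drops to a single bond. Note for later: the varied group sits on C1 on both sides, directly on an atom whose bonds change. In the chloro member, chlorine is bonded to C1 itself; in the methoxymethyl member, a methylene carbon is bonded to C1, and the oxygen is bonded to that carbon.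

The four numbers rest on the structures optimised in the gas phase; a difference of 1.0 kcal/mol or less is too close to call; above that, the lower reaction energy is the more negative or less positive one; what is compared throughout is the electronic reaction energy at B3LYP-D3(BJ)/def2-SVP; one definition serves both members: right-hand side less left-hand side, taken between the separate, relaxed molecules of the two sides.

In the gas phase the methoxymethyl member shows a reaction energy of -55.8 kcal/mol, the chloro member one of -51.1 kcal/mol; the two differ by 4.7 kcal/mol, with the methoxymethyl member the lower.

The methoxymethyl member has a reaction energy of -55.5 kcal/mol in a conductor-like polarizable continuum model of acetonitrile, the chloro member one of -51.0 kcal/mol, so that the methoxymethyl member lies 4.5 kcal/mol lower.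

The difference, the chloro member's reaction energy less the methoxymethyl member's, is itself a reaction energy: that of a formal exchange, the chloro member's reaction run forwards and the methoxymethyl member's run backwards.

As the medium changes, the methoxymethyl member's reaction energy shifts by +0.3 kcal/mol, the chloro member's by +0.1 kcal/mol; that takes the difference from +4.7 kcal/mol to +4.5 kcal/mol: a change of 0.2 kcal/mol.

The count for this class covers 106 pairs built from 78 reactions: a pair's difference changes by a median of 0.2 kcal/mol, against 0.4 kcal/mol for a reaction energy alone, both as sizes; in eight pairs out of ten the change is 0.5 kcal/mol or less; for the 65 pairs that can be ranked in the gas phase, the ranking in the conductor-like model of acetonitrile is the same in 64, reversed in none and too close to call in 1; that count includes this pair.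

Given a further pair from this class, the difference in the gas phase is kept as the estimate in the conductor-like model of acetonitrile, with 0.5 kcal/mol either way covering eight cases out of ten; in 64 of the 65 ranked pairs the lower member stays the same; the 0.2 kcal/mol of a difference compares with 0.4 kcal/mol for a reaction energy on its own: at least double; whether the continuum model is right in itself, these counts do not say.

Carried over unchanged, this pair's difference would be off by 0.2 kcal/mol, within the 0.5 kcal/mol allowed; in the gas phase as in the conductor-like model of acetonitrile, the lower reaction energy belongs to the methoxymethyl member.

How often such an estimate holds was counted on some computed cases of the class; for further cases it may hold less often.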